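How high is the barrier of the step between the molecules below, and what number does each kind of energy assign to that one saddle point? In `CC[C:8]#[N+:1][CH2-:7]` an ethyl group sits on C8, while C7 is a methylene end with a formal negative charge, bonded to N1 with its formal positive charge. In `COC(=O)[C:6]#[C:5]C` the ester group sits on C6 and a methyl group sits on C5. The product is `CC[C:8]1=[N:1][CH2:7][C:5](C)=[C:6]1C(=O)OC`. Two bonds must form, C8-C6 and C7-C5. The ester group stays on C6, the methyl group stays on C5 and the ethyl group stays on C8. The product has a five-membered ring. The triple bonds C6-C5 and C8-N1 of the reactants are drawn as double bonds in the product. As drawn, from left to right, this step is a 1,3-dipolar cycloaddition of a nitrile ylide to an alkyne.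

How high does the saddle point stand, and how far does that value move as each term joins the energy? Throughout, the level is ωB97M-V/def2-TZVP//B3LYP-D3(BJ)/def2-SVP in the gas phase, the energies are given in electronic energy and a barrier is counted from the separated molecules, unless something else is named. The calculation arrives at a 4.0 kcal/mol barrier above the separated molecules, in electronic energy at ωB97M-V/def2-TZVP//B3LYP-D3(BJ)/def2-SVP in the gas phase. Zero-point energy is the vibrational energy that a molecule retains even at absolute zero. What happens to the barrier once that term is included? The saddle point then carries a 4.9 kcal/mol barrier above the separated molecules, in electronic energy with zero-point energy at ωB97M-V/def2-TZVP//B3LYP-D3(BJ)/def2-SVP in the gas phase. Going from electronic energy to electronic energy with zero-point energy at B3LYP-D3(BJ)/def2-SVP in the gas phase moves the barrier, counted from the separated molecules, by 0.9 kcal/mol: the two values count as about the same. Does enthalpy shift the picture? The next kind of energy brings a 4.7 kcal/mol barrier above the separated molecules, in enthalpy at ωB97M-V/def2-TZVP//B3LYP-D3(BJ)/def2-SVP in the gas phase.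

And free energy? Here the saddle point stands at a 17.3 kcal/mol barrier above the separated molecules, in free energy (harmonic, 1 atm) at ωB97M-V/def2-TZVP//B3LYP-D3(BJ)/def2-SVP in the gas phase. Going from electronic energy to free energy (harmonic, 1 atm) at B3LYP-D3(BJ)/def2-SVP in the gas phase raises the barrier, counted from the separated molecules, by 13.3 kcal/mol. What does the standard state do to that figure? Taken to the other standard state, the barrier is a 15.4 kcal/mol barrier above the separated molecules, in free energy (harmonic, 1 M) at ωB97M-V/def2-TZVP//B3LYP-D3(BJ)/def2-SVP in the gas phase. The low modes are the next thing to vary. That treatment brings an 18.0 kcal/mol barrier above the separated molecules, in free energy (low modes after Grimme, 1 atm) at ωB97M-V/def2-TZVP//B3LYP-D3(BJ)/def2-SVP in the gas phase. Its counterpart at the other standard state is a 16.1 kcal/mol barrier above the separated molecules, in free energy (low modes after Grimme, 1 M) at ωB97M-V/def2-TZVP//B3LYP-D3(BJ)/def2-SVP in the gas phase.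

Where does the step lead once the ring has closed? The step has a -94.3 kcal/mol reaction energy between the minima at the two ends of the path, in electronic energy at ωB97M-V/def2-TZVP//B3LYP-D3(BJ)/def2-SVP in the gas phase. The same path has a -88.5 kcal/mol reaction energy between the minima at the two ends of the path, in electronic energy at B3LYP-D3(BJ)/def2-SVP in the gas phase.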